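`CO[C:10]1=[CH:7][C@@H:8]2[C:4](=O)[O:6][C@H:9]1[C:1](SC)=[C:3]2C>>CO[c:10]1[cH:7][cH:8][c:3](C)[c:1](SC)[cH:9]1.O=[C:4]=[O:6]`

`CS[C:1]1=[C:3](C)[C@@H:8]2[C:4](=O)[O:6][C@H:9]1[C:10](C(F)(F)F)=[CH:7]2>>O=[C:4]=[O:6].CS[c:1]1[cH:9][c:10](C(F)(F)F)[cH:7][cH:8][c:3]1C`

The two reactions drawn here belong to one class: read from left to right, each is a retro-Diels-Alder loss of carbon dioxide from the bicyclic adduct of a 2-pyrone and an alkyne.

One thing differs between the two structures: C10 carries a methoxy group in the methoxy member and a trifluoromethyl group in the trifluoromethyl member. The rest of the skeleton is shared, and I note it once. Each molecule has a six-membered carbocycle, running C1, C3, C8, C7, C10, C9, and a two-atom ester bridge that spans it. C8 is bonded to the carbonyl carbon C4, and C4 is bonded through O6 to C9. C8 and C9 are the bridgeheads, each with one hydrogen. The carbocycle has two drawn double bonds, C3-C1 and C7-C10. C1 bears a methylthio group and C3 a methyl group.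

In both members two bonds break, C8-C4 and C9-O6, and no new bond forms between atoms that were apart. O6-C4 rises to a double bond. The carbocycle becomes a benzene ring, with C8-C7, C8-C3, C10-C9 and C9-C1 gaining double-bond character.

The changed group sits on C10, which is an end of neither breaking bond. C10 is bonded directly to C9, one end of C9-O6, and C7 stands between C10 and C8.

The products are carbon dioxide, made of C4, O6 and the carbonyl oxygen, and a benzene ring with the methylthio group on C1, the methyl group on C3 and the varied group on C10.

Electronic energy and the gas phase apply to every barrier here; two barriers that lie 1.0 kcal/mol or less apart count as too close to call; both levels use one set of geometries, optimised at B3LYP-D3(BJ)/def2-SVP; both members' barriers are counted from the reactant at its lowest located minimum.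

For the methoxy member the barrier at B3LYP-D3(BJ)/def2-SVP is 18.0 kcal/mol, for the trifluoromethyl member it is 16.5 kcal/mol; the gap is 1.5 kcal/mol, and the lower barrier is the trifluoromethyl member's.

At B3LYP-D3(BJ)/def2-TZVP one finds a barrier of 16.1 kcal/mol for the methoxy member and of 14.2 kcal/mol for the trifluoromethyl member; between the two lies a gap of 1.9 kcal/mol, the trifluoromethyl member being the lower.

Set against B3LYP-D3(BJ)/def2-SVP, B3LYP-D3(BJ)/def2-TZVP moves the methoxy member's barrier by -1.9 kcal/mol and the trifluoromethyl member's by -2.3 kcal/mol; the gap between the two, counted as the trifluoromethyl member's barrier less the methoxy member's, changes from -1.5 kcal/mol to -1.9 kcal/mol, by 0.4 kcal/mol.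

Across 329 counted pairs of 247 reactions in this class, by size, the median move is 1.6 kcal/mol for a barrier and 0.2 kcal/mol for a gap, and eight gaps of ten move by 0.3 kcal/mol or less; of the 129 pairs with a called gap at B3LYP-D3(BJ)/def2-SVP the order is the same at B3LYP-D3(BJ)/def2-TZVP for 111, the other way round for none and too close to call for 18; this pair is among those counted.

Should a further pair of this class come up, what the gap is at B3LYP-D3(BJ)/def2-SVP serves as the estimate at B3LYP-D3(BJ)/def2-TZVP, and eight of ten stay within 0.3 kcal/mol of that; a barrier by itself moves by 1.6 kcal/mol in the median, at least twice as far as a gap (0.2 kcal/mol); what is counted is what the change of level does to a pair's gap, not the error of either level.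

This pair's gap moves by 0.4 kcal/mol, beyond the allowance of 0.3 kcal/mol; the pair's order holds: the trifluoromethyl member has the lower barrier at B3LYP-D3(BJ)/def2-SVP and at B3LYP-D3(BJ)/def2-TZVP.

How often such an estimate holds was counted on some computed cases of the class; for further cases it may hold less often.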